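`[BH3-:8][NH3+:1].C/[N:3]=[CH:5]/CC(F)F>>[BH2:8][NH2:1].C[NH:3][CH2:5]CC(F)F`

`[BH3-:8][NH3+:1].C/[N:3]=[CH:5]/CC1OCCO1>>[BH2:8][NH2:1].C[NH:3][CH2:5]CC1OCCO1`

The two reactions drawn here belong to one class: read from left to right, each is a transfer of two hydrogens from an amine borane to an imine.

One swap separates them: the difluoromethyl member has a difluoromethyl group where the 1,3-dioxolan-2-yl member has a 1,3-dioxolan-2-yl group, a five-membered ring with two oxygens, attached through the carbon between them. Everything else in the drawings is identical. The amine borane is the same partner in both, with N1 bonded to B8, N1 carrying the positive formal charge and B8 the negative one. The imine has a methyl group on N3 and a double bond from N3 to C5; C5 also carries one hydrogen and a methylene carbon. The bond changes are shared by both members: H1 moves from N1 to N3, and H8 moves from B8 to C5. So H1-N3 and H8-C5 form, H1-N1 and B8-H8 break, and C5-N3 drops to a single bond. The swapped group sits on that methylene carbon: further off, with one carbon between it and C5. Products: the aminoborane, with N1 still bonded to B8 and neither atom charged, and a secondary amine, with the methyl group and the former H1 on N3, and with the former H8 on C5.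

The energies at both levels rest on the geometries optimised at B3LYP-D3(BJ)/def2-SVP; a barrier means, for both members, the height above the separated molecules; no lower barrier is named where the two lie within 1.0 kcal/mol; every barrier below is an electronic energy in the gas phase.

The barriers at M06-2X/def2-TZVP are 10.1 kcal/mol for the difluoromethyl member and 8.9 kcal/mol for the 1,3-dioxolan-2-yl member; the gap is 1.2 kcal/mol, and the lower barrier is the 1,3-dioxolan-2-yl member's.

For the difluoromethyl member the barrier at ωB97M-V/def2-TZVP is 12.2 kcal/mol, for the 1,3-dioxolan-2-yl member it is 11.0 kcal/mol; the gap is 1.2 kcal/mol, and the lower barrier is the 1,3-dioxolan-2-yl member's.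

Set against M06-2X/def2-TZVP, ωB97M-V/def2-TZVP moves the difluoromethyl member's barrier by +2.1 kcal/mol and the 1,3-dioxolan-2-yl member's by +2.1 kcal/mol; the gap, the 1,3-dioxolan-2-yl member's barrier less the difluoromethyl member's, stays at -1.2 kcal/mol: no move, to the tenth.

For the 148 pairs counted in this class, which 122 reactions make up, the sizes of the moves have these medians: 1.8 kcal/mol for a barrier, 0.3 kcal/mol for a gap; for eight of ten gaps the move is 0.6 kcal/mol or less; counted over the 90 pairs whose gap is called at M06-2X/def2-TZVP: the same order at ωB97M-V/def2-TZVP in 80, the other order in none, too close to call in 10; this pair is among those counted.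

For a further pair of this class, the gap at M06-2X/def2-TZVP stands for the gap at ωB97M-V/def2-TZVP, give or take 0.6 kcal/mol in eight cases of ten; against a gap's 0.3 kcal/mol, a barrier's own median move is 1.8 kcal/mol: twice as much or more; these numbers are on the change of level alone, not on how true either level is.

With 0.0 kcal/mol, the move of this pair's gap lies within the 0.6 kcal/mol that eight of ten keep; the order of the two holds, with the 1,3-dioxolan-2-yl member the lower at M06-2X/def2-TZVP as at ωB97M-V/def2-TZVP.

How often such an estimate holds was counted on some computed cases of the class; for further cases it may hold less often.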